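`C=[C:2]([C:5](N)=O)[C:1](C)=[C:6](N)N`

Two bonds carry this rearrangement: C5-C6 forms and C5-C2 breaks. The starting material is `C=[C:2]([C:5](N)=O)[C:1](C)=[C:6](N)N`. In it the amide carbon C5 hangs on C2, C2 also carries a terminal methylene group, and C2 is joined to C1. C1 bears a methyl group and is doubly bonded to C6, the carbon with two amino groups. The product is `C=[C:2]=[C:1](C)[C:6](N)(N)[C:5](N)=O`. There the amide carbon stands on C6, which now has four single bonds, and C2 is the middle carbon of an allene that runs from the methylene end through C2 to C1. As drawn, C2-C1 rises to a double bond and C6-C1 drops to a single bond. The amide group therefore moves from one end of the three-carbon chain C2, C1, C6 to the other end, and the reacting atoms C5, C2, C1 and C6 form a ring of four atoms at the transition state.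

That leaves several things open for somebody who wants to know what this shift costs. How high is the barrier? Where on the path does the transition state lie? Do the bonds change in one go or in separate stages? And where does C5 stand relative to its old and its new partner at points along the way?

Two conventions come ahead of the numbers. For the energies, what follows is electronic energy at B3LYP-D3(BJ)/def2-SVP in the gas phase wherever nothing else is named, with each barrier counted from the minimum at the reactant end of the path. For the bonds, bond orders are Wiberg bond orders in the IAO basis.

Start at the reactant end and look at the distance from the amide carbon to C2 and to C6: 4% into the stretch of the path in which the bonds change, the electronic energy at B3LYP-D3(BJ)/def2-SVP in the gas phase stands at 47.1 kcal/mol above the minimum at the reactant end of the path; C5-C6 is 2.45 Å long (bond order 0.03), C5-C2 is 1.66 Å long (0.88).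

Now for the shape of the route. In the calculation, along the path the bonds change in one stage. As for the position of the top, the transition state lies at 48% of the stretch of the path in which the bonds change, and judged by how far the bond changes have come, the transition state is central.

The two bonds to the amide carbon can each be marked by one place on the path. For the old bond, C5-C2 is half changed at 44% of the stretch of the path in which the bonds change. For the new bond, C5-C6 is half changed at 57% of that stretch.

Next, look on the product side of the top, again at the two distances from C5 and at the energy: 77% into the stretch of the path in which the bonds change, the electronic energy at B3LYP-D3(BJ)/def2-SVP in the gas phase stands at 61.7 kcal/mol above the minimum at the reactant end of the path; C5-C6 is 1.89 Å long (bond order 0.67), C5-C2 is 2.31 Å long (0.08).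

What remains is the height of the top itself. The path has a 79.6 kcal/mol barrier in electronic energy above the minimum at the reactant end of the path at B3LYP-D3(BJ)/def2-SVP in the gas phase. A second energy evaluation on the same geometries yields an 81.7 kcal/mol barrier in electronic energy above the minimum at the reactant end of the path at ωB97M-V/def2-TZVP//B3LYP-D3(BJ)/def2-SVP in the gas phase.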